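On seeing `C[N:3]=[N+:2]=[N-:8].c1coc([C:6]#[CH:4])c1>>C[n:3]1[n:2][n:8][c:6](-c2ccco2)[cH:4]1`, the forecaster thought that neither molecule looked strongly activated. As drawn, from left to right, this step is a 1,3-dipolar cycloaddition of an azide to an alkyne. Partner A is `C[N:3]=[N+:2]=[N-:8]`, which bears N2, N3 and N8, and partner B is `[CH:4]#[C:6]c1ccco1`, which bears C4 and C6.

The azide is drawn as a chain of three nitrogens, N3, N2 and N8, with a plus charge on N2 and a minus charge on N8. N3 carries the methyl group. C4 and C6 share the triple bond; C4 carries a hydrogen and C6 carries the furan ring. Two bonds form, N3-C4 and N8-C6, and no bond is drawn as breaking. The product carries a new ring of five atoms, three nitrogens and two carbons.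

The forecaster reasoned that the azide would have to bend and the alkyne would have to distort before the orbitals overlapped well. It assumed that the electronic gain would appear only late. It reasoned that the azide was a poor and weakly polarized dipole. The furan ring on C6 was expected to be a mild donor with weak conjugation into the triple bond. The forecaster argued that C6 would be the more nucleophilic end of the alkyne (probably a mistake, since a donor ring on C6 should give that role to C4) and that N8 would be only weakly electrophilic. It judged this pairing to be the less favorable electronic match. The forecaster concluded that the barrier would sit somewhat above that of an unsubstituted alkyne pair.

The forecaster expected N3-C4 to be slightly shorter than N8-C6 at the transition state. It reasoned that C4 would be the easier carbon to reach and that conjugation with the furan ring would hold back bonding at C6. The forecaster judged that both forming bonds would stay long of their ring values. It concluded that the transition state would be central.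

Now the calculation, starting with the overall course of the step. The path runs in one stage.

Take the bond to the carbon that carries the hydrogen: the optimised structure has N3-C4 at 2.14 Å at the transition state. The forecast of 2.20 Å for N3-C4 came out 0.06 Å too long, which counts as a hit. On the furan side, the same structure has N8-C6 at 2.28 Å. The forecast of 2.30 Å for N8-C6 came out 0.02 Å too long, which counts as a hit. For scale, the ring has N3-C4 at 1.36 Å at the product end of the path and N8-C6 at 1.37 Å.

How high is the climb to that geometry? Energies are given in enthalpy at ωB97M-V/def2-TZVP//B3LYP-D3(BJ)/def2-SVP in the gas phase and a barrier is counted from the complex of the two partners, unless something else is named. Getting the two molecules into their saddle-point shapes has a price, and the electronic distortion energy of partner A at B3LYP-D3(BJ)/def2-SVP in the gas phase, 16.1 kcal/mol, is larger than that of partner B, 8.5 kcal/mol. Against that price stands an electronic interaction energy of -11.9 kcal/mol between the two distorted partners at the transition state at B3LYP-D3(BJ)/def2-SVP in the gas phase. On the orbital side, the gap from the HOMO of partner B to the LUMO of partner A at B3LYP-D3(BJ)/def2-SVP, 5.4 eV, is smaller than the gap from the HOMO of partner A to the LUMO of partner B at B3LYP-D3(BJ)/def2-SVP, 6.2 eV. Over the whole step, the calculation has a reaction energy of -71.4 kcal/mol between the minima at the two ends of the path, in enthalpy at ωB97M-V/def2-TZVP//B3LYP-D3(BJ)/def2-SVP in the gas phase. Two barriers deserve a look. One is a 12.8 kcal/mol barrier above the separated molecules, in electronic energy at B3LYP-D3(BJ)/def2-SVP in the gas phase. The second figure is a 20.8 kcal/mol barrier above the complex of the two partners, in enthalpy at ωB97M-V/def2-TZVP//B3LYP-D3(BJ)/def2-SVP in the gas phase. The blind forecast of 24.0 kcal/mol for the barrier in enthalpy above the complex of the two partners at ωB97M-V/def2-TZVP//B3LYP-D3(BJ)/def2-SVP in the gas phase came out 3.2 kcal/mol too high.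

That leaves the look of the saddle point itself. The bond orders are of Wiberg's kind, in the IAO basis and the charges are IAO charges, at B3LYP-D3(BJ)/def2-SVP. The bond order of N3-C4 at the transition state, 0.29, and that of N8-C6, 0.25, are about the same. Among the bonds already drawn, the computed structure has an N3-N2 bond order of 1.46 at the transition state, an N2-N8 bond order of 2.15 and a C4-C6 bond order of 2.46. As for the charge passing between the molecules, partner A has given up 0.04 e of charge at the transition state, and partner B has taken up 0.04 e of charge at the transition state. At the substituted end of the azide, the calculation has N3 with a charge of -0.28 e at the reactant end of the path and N3 with a charge of -0.19 e at the transition state. At the free end, it has N8 with a charge of -0.21 e at the reactant end of the path and N8 with a charge of -0.16 e at the transition state.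

How far have the new bonds come? N3-C4 has covered 23% of the way to its product bond order, and N8-C6 has covered 19% of the way to its product bond order. On average the two forming bonds stand at 21% of their change in bond order. N3-C4 and N8-C6 are about equally far along at the transition state. The blind forecast that the transition state would be central does not hold: the saddle point is early.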